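`C[C:9](=[CH:3]/N)/[C:8](N)=[CH:4]/O`

The bonds that have to change are C4-C3, C8-C4, C8-C9 and C9-C3, all four between labelled carbons of the step `C[C:9](=[CH:3]/N)/[C:8](N)=[CH:4]/O>>C[C:9]1=[C:8](N)[CH:4](O)[CH:3]1N`. A class here gathers steps in which the same bonds change; in this step a carbon-carbon bond forms, a carbon-carbon single bond becomes a double bond and two carbon-carbon double bonds become single bonds; its fellow members are steps that start from one molecule, from a public data set, recomputed here. Of a structure only the changing bonds, and which of them have an atom in common, decide on membership; 10 non-hydrogen atoms is the largest member's size. The reactant is an open-chain diene: C3 is double-bonded to C9, C9 is single-bonded to C8, and C8 is double-bonded to C4, with C3 and C4 as the two ends of this row of four carbons. The C9-C3 double bond is an enamine unit: C3 bears a hydrogen and an amino group, C9 a methyl group. The C8-C4 double bond is an enol unit and an enamine unit at once: C4 bears a hydrogen and a hydroxyl group, C8 a second amino group. The new bond joins the two ends of the row: C4-C3 forms, C8-C4 drops to a single bond, C9-C3 drops to a single bond, and C8-C9 rises to a double bond. The product is a cyclobutene, with C3, C4, C8 and C9 as its four-membered ring. Its saturated ring carbons C3 and C4 bear the amino group and the hydroxyl group respectively, each beside a hydrogen, and its alkene carbons C8 and C9 bear the amino group and the methyl group respectively. On geometries from B3LYP-D3(BJ)/def2-SVP throughout: electronic energies in the gas phase, with barriers from the minimum at the reactant end of the path. From B3LYP-D3(BJ)/def2-SVP to ωB97M-V/def2-TZVP this step's barrier goes from 39.2 kcal/mol to 41.0 kcal/mol: by +1.8 kcal/mol. Its class, 388 steps computed alike, has a median of +1.2 kcal/mol for that change, with eight of ten from -0.1 kcal/mol to +2.5 kcal/mol: this step lies inside that span. Here the allowance outweighs the class's median move, +1.2 kcal/mol; for a next step computed alike expect the barrier at ωB97M-V/def2-TZVP within 1.3 kcal/mol of its barrier at B3LYP-D3(BJ)/def2-SVP plus the class's median: it held in eight of ten or more of these steps. This step's own barriers, 39.2 kcal/mol at B3LYP-D3(BJ)/def2-SVP and 41.0 kcal/mol at ωB97M-V/def2-TZVP, differ by 1.8 kcal/mol; once the median is added the distance is 0.6 kcal/mol (the sum: 40.4 kcal/mol): within the allowance. This step is itself among the 388 steps counted.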